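The ring of atoms in which the bonds change belongs to this reaction: `C[CH:3](C)[CH3:9].N/[CH:6]=[CH:4]/N>>C[C:3](C)=[CH2:9].N[CH2:6][CH2:4]N`.

In this step, as in every member of its class, two carbon-hydrogen bonds form, two carbon-hydrogen bonds break, a carbon-carbon single bond becomes a double bond and a carbon-carbon double bond becomes a single bond; the members are steps that start from two molecules, all from a public data set and recomputed here.

The class takes in which changing bonds share an atom and leaves out all else in a structure; in size the members go up to 10 non-hydrogen atoms.

Which molecules bring these atoms? One is isobutane. Its central carbon C3 bears H3, two methyl groups and a third methyl carbon, C9, which bears H9 and two further hydrogens. The other is a diamine with a carbon-carbon double bond between C4 and C6, and each of these two carbons bears one amino group and one hydrogen.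

Which atoms make up the ring? At the saddle point six atoms stand in it: C3, H3, C4, C6, H9 and C9.

Which bonds change, and between which atoms? C3-H3 breaks and H3-C4 forms. C9-H9 breaks and H9-C6 forms. C3-C9 rises to a double bond and C4-C6 drops to a single bond.

What is new in the products? Isobutene carries the double bond C3-C9, with two methyl groups on C3 and two hydrogens on C9. Ethylenediamine carries the two new carbon-hydrogen bonds: C4 and C6 each now bear one amino group and two hydrogens, and a single bond joins them.

In this class two molecules meet at the saddle point; level, geometries and harmonic frequencies: B3LYP-D3(BJ)/def2-SVP, gas phase; both barriers count from the separated molecules.

A barrier with zero-point energy is the electronic barrier plus the change in the energy that vibrations retain at absolute zero.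

The electronic barrier of this step, 49.2 kcal/mol, becomes 45.7 kcal/mol with zero-point energy: the correction amounts to -3.5 kcal/mol.

74 steps counted for the class: a median correction of -3.3 kcal/mol, four in five between -4.0 kcal/mol and -2.7 kcal/mol; this step's correction lies inside that range.

With only the electronic barrier of a further step in hand: take off 3.3 kcal/mol, keep 0.7 kcal/mol as margin; at least four of five counted steps lay inside.

On this step the rule predicts 45.9 kcal/mol, the calculation finds 45.7 kcal/mol, 0.2 kcal/mol away, inside the margin. This step's electronic barrier is better taken from ωB97M-V/def2-TZVP, which on the same geometries gives 56.6 kcal/mol.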